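`CC[O:3][C:7]1(CCOC)[N:4]=[N:9]1>>CC[O:3][C:7]CCOC.[N:4]#[N:9]`

`CC[O:3][C:7]1(COC(=O)OC)[N:4]=[N:9]1>>CC[O:3][C:7]COC(=O)OC.[N:4]#[N:9]`

The pair shown is made of two reactions of a single class: from left to right as drawn, a loss of dinitrogen from a diazirine to a carbene each time.

The methoxymethyl member and the methoxycarbonyloxy member both start from a single molecule with a three-membered ring of one carbon and two nitrogens, and both end in two separate molecules. On each left-hand side the ring consists of C7, N4 and N9, with a double bond between N4 and N9; outside the ring, C7 carries an ethoxy group through O3 and a side chain. Each right-hand side holds dinitrogen, made up of N4 and N9, beside a carbene with C7 as its carbene carbon and the ring gone. In both members C7-N4 and C7-N9 break. N4-N9, a double bond on the left-hand side, is a triple bond on the right-hand side, and this third bond between the two nitrogens is the new one. The side chain begins with a methylene carbon bonded to C7. In the methoxymethyl member this carbon bears the methoxymethyl group, attached through carbon; in the methoxycarbonyloxy member it bears the methoxycarbonyloxy group, attached through oxygen. That group is the one change between the members, and on both sides of each reaction it stands one methylene carbon away from C7.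

Gas phase and electronic energy are common to the four reaction energies; right-hand side less left-hand side, taken between the separate, relaxed molecules of the two sides: that is either member's reaction energy; reaction energies are ranked with their signs, the more negative being the lower, and not ranked at 1.0 kcal/mol or less apart; structures are not part of the comparison: reactants and products are those optimised at B3LYP-D3(BJ)/def2-SVP for both levels.

Taken at B3LYP-D3(BJ)/def2-SVP, the reaction energy is 4.7 kcal/mol in the methoxymethyl member's case and 3.6 kcal/mol in the methoxycarbonyloxy member's: a difference of 1.1 kcal/mol, and the methoxycarbonyloxy member lies lower.

The reaction energies at ωB97M-V/def2-TZVP are -0.5 kcal/mol (the methoxymethyl member) and -0.5 kcal/mol (the methoxycarbonyloxy member), one and the same value to the tenth: no lower member is named.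

Run the methoxycarbonyloxy member's reaction forwards and the methoxymethyl member's backwards, on paper: the energy of that exchange is the methoxycarbonyloxy member's reaction energy less the methoxymethyl member's.

Putting ωB97M-V/def2-TZVP in place of B3LYP-D3(BJ)/def2-SVP shifts the methoxymethyl member's reaction energy by -5.2 kcal/mol and the methoxycarbonyloxy member's by -4.1 kcal/mol; the difference between the two changes by 1.1 kcal/mol, from -1.1 kcal/mol to 0.0 kcal/mol.

For 102 pairs from 78 reactions of the class, by size, reaction energies shift by 6.2 kcal/mol in the median and differences change by 0.4 kcal/mol; eight in ten differences change by no more than 0.9 kcal/mol; 64 pairs can be ranked at B3LYP-D3(BJ)/def2-SVP, and at ωB97M-V/def2-TZVP the ranking is unchanged in 55, reversed in none and lost, as too close, in 9; this pair is part of that count.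

If the pair is a new one of this class, take the difference at ωB97M-V/def2-TZVP to be its value at B3LYP-D3(BJ)/def2-SVP: within 0.9 kcal/mol of that value eight times out of ten; in 55 of the 64 ranked pairs the lower member stays the same; the 0.4 kcal/mol of a difference compares with 6.2 kcal/mol for a reaction energy on its own: at least double; what is measured is the change of level, not the error of either level.

The rule, applied to this pair, misses by 1.1 kcal/mol, outside the 0.9 kcal/mol allowed; the ranking that can be given at B3LYP-D3(BJ)/def2-SVP, with the methoxycarbonyloxy member lower, is too close to call at ωB97M-V/def2-TZVP.

How often such an estimate holds was counted on some computed cases of the class; for further cases it may hold less often.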